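On seeing `C[CH:1]=O.N[CH:6]=O>>C[C:1](=O)[C:6](N)=O.[H][H]`, the forecaster thought of one four-center exchange in a single motion. Partner A is `C[CH:1]=O`, which bears C1 and H1, and partner B is `N[CH:6]=O`, which bears C6 and H6. C1 is a carbonyl carbon that carries a methyl group and H1, and C6 is a carbonyl carbon that carries an amino group and H6. Two bonds form, C1-C6 and H1-H6, and two break, C1-H1 and C6-H6. The forecaster reasoned that the orbital phases at the four corners could not all match. It reasoned that the transition state would gain none of the stabilization of a favorable cyclic shift. The energy needed should approach the cost of nearly breaking both carbon-hydrogen bonds. The forecaster argued that the carbonyl groups would give no assistance because the hydrogens would move toward each other and toward no oxygen. At the transition state the new carbon-carbon bond should be well on its way. C1-H1 should be stretched but not yet broken. The forecaster judged that the new bond and the old ones would stand at a like stage of change and that the transition state would sit in the middle of the path.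

Along the route from the complex to the products, the path has a single stage. Its saddle point has a single imaginary frequency of 1549i cm-1. Within that motion, of the stretching of the four forming and breaking bonds in the imaginary mode, C6-H6 makes up 43%. Energies come next: barriers are counted from the complex of the two partners; unless something else is named they are given in electronic energy, in the gas phase, at M06-2X/def2-TZVP//B3LYP-D3(BJ)/def2-SVP. For the height of the saddle point, keeping the structures of the saddle point and of the minima on both sides as B3LYP-D3(BJ)/def2-SVP gave them, the barrier in electronic energy above the complex of the two partners in the gas phase is 78.3 kcal/mol at B3LYP-D3(BJ)/def2-SVP, 80.4 kcal/mol at ωB97M-V/def2-TZVP and 80.0 kcal/mol at M06-2X/def2-TZVP. The blind forecast of 88.0 kcal/mol for the barrier in electronic energy above the complex of the two partners at M06-2X/def2-TZVP//B3LYP-D3(BJ)/def2-SVP in the gas phase lies 8.0 kcal/mol over the calculated value. The overall step comes with a reaction energy in electronic energy between the minima at the two ends of the path at M06-2X/def2-TZVP//B3LYP-D3(BJ)/def2-SVP in the gas phase that comes to 7.1 kcal/mol.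

The geometry of the four-membered arrangement can now be taken bond by bond. The new carbon-carbon bond ends the path with C1-C6 measuring 1.55 Å at the product end of the path, and the optimised structure of the saddle point has C1-C6 measuring 1.93 Å at the transition state. The forecast of 2.05 Å for C1-C6 is 0.12 Å longer than the calculated value and counts as a hit. The breaking bond on partner A opens with C1-H1 measuring 1.12 Å at the reactant end of the path, and the saddle point has C1-H1 measuring 1.38 Å at the transition state. The forecast of 1.45 Å for C1-H1 is 0.07 Å longer than the calculated value and counts as a hit. The breaking bond on partner B opens with C6-H6 measuring 1.12 Å at the reactant end of the path and reaches C6-H6 measuring 1.55 Å at the transition state. The new bond between the two hydrogens shows H1-H6 measuring 1.02 Å and ends with H1-H6 measuring 0.76 Å at the product end of the path.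

Reaching these shapes costs each partner energy: the electronic distortion energy of partner A at B3LYP-D3(BJ)/def2-SVP in the gas phase, 33.8 kcal/mol, is smaller than that of partner B, 39.5 kcal/mol. At the same geometry, the calculation has an electronic interaction energy of -3.9 kcal/mol between the two distorted partners at the transition state at B3LYP-D3(BJ)/def2-SVP in the gas phase.

The electronic side of the saddle point needs its own terms: bond orders are Wiberg bond orders in the IAO basis and charges are IAO charges, at B3LYP-D3(BJ)/def2-SVP. Charge passes between the two molecules: partner B has given up 0.23 e of charge at the transition state, and partner A has taken up 0.23 e of charge at the transition state. For the two bonds at C1, C1-C6 has made 47% of its change in bond order at the transition state, and C1-H1 has made 50% of its change in bond order. For the two bonds at the hydrogen pair and C6, H1-H6 has made 26% of its change in bond order, and C6-H6 has made 80% of its change in bond order. By this measure C6-H6 is further along than C1-C6, not at the like stage that the forecaster expected. On average the four forming and breaking bonds stand at 51% of their change in bond order, and the four bonds have a synchronicity of 0.81 at the transition state. On the position of the saddle point along the path, the blind forecast that the transition state would be central holds: the transition state is central.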